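`C[N+:9](=[CH2:8])[N-:5]C(=O)c1ccccc1.FC(F)(F)[C:7]#[CH:1]`

A benzoyl group on N5, a methyl group on N9 and a trifluoromethyl group on C7 are the substituents at the reacting atoms of `C[N+:9](=[CH2:8])[N-:5]C(=O)c1ccccc1.FC(F)(F)[C:7]#[CH:1]>>C[N:9]1[CH2:8][CH:1]=[C:7](C(F)(F)F)[N:5]1C(=O)c1ccccc1`. As drawn, from left to right, this step is a 1,3-dipolar cycloaddition of an azomethine imine to an alkyne. In `[CH2:8]=[N+:9](C)[N-:5]C(=O)c1ccccc1`, C8 is a methylene end with two hydrogens, joined by a double bond to N9, which carries the formal positive charge; N9 is joined by a single bond to N5, which carries the formal negative charge. The benzoyl group is attached to N5 through its carbonyl carbon, and that carbon also bears a phenyl ring. In `[CH:1]#[C:7]C(F)(F)F`, a terminal alkyne, C1 bears one hydrogen and is joined to C7 by a triple bond. Two bonds form: C8-C1 links the methylene end to the hydrogen-bearing alkyne carbon, and N5-C7 links the negatively charged nitrogen to the alkyne carbon that bears the trifluoromethyl group. In the same step C8-N9 drops to a single bond, and C1-C7 drops from a triple to a double bond. The product, `C[N:9]1[CH2:8][CH:1]=[C:7](C(F)(F)F)[N:5]1C(=O)c1ccccc1`, bears no formal charge on any atom; C8 now bears N9 and C1, N5 bears C7 beside its benzoyl group, and these atoms lie in a new five-membered ring of N9, C8, C1, C7 and N5. Geometries from B3LYP-D3(BJ)/def2-SVP; on them electronic energies in the gas phase, barriers from the separated molecules. From B3LYP-D3(BJ)/def2-SVP to B3LYP-D3(BJ)/def2-TZVP this step's barrier goes from 3.3 kcal/mol to 7.7 kcal/mol: by +4.4 kcal/mol. Among the 54 steps of its class computed alike the median move is +3.3 kcal/mol; between +2.9 kcal/mol and +4.3 kcal/mol lie eight of ten: this step lies over the upper end of that span. What carries over to a next step computed alike is the barrier at B3LYP-D3(BJ)/def2-SVP plus the class's median, with an allowance of 1.0 kcal/mol, as an estimate of the barrier at B3LYP-D3(BJ)/def2-TZVP: in the class itself that held for eight of ten or more of the steps. This step itself: 3.3 kcal/mol at B3LYP-D3(BJ)/def2-SVP against 7.7 kcal/mol at B3LYP-D3(BJ)/def2-TZVP, 4.4 kcal/mol apart; with the median added 6.6 kcal/mol, 1.1 kcal/mol apart: outside the allowance. None of the 54 steps counted is this step.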